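`CC(C)Sc1sc([C:5](C)=[O:7])c(-c2ccc(Cl)cc2)c1C#N.[IrH+:3]<-1<-2<-3<-4<-5([N:1](S(C)(=O)=O)CC[NH2:6]5)<-[cH-]5[cH]1[cH]4[cH]2[cH]35`

The organic partner is a ketone, bound to the thiophene ring at the carbon beside the ring sulfur, and you ask what this step costs. C5 carries O7 and a methyl group, the next ring carbon carries a chlorophenyl group, and the remaining ring carbons carry a nitrile and an isopropylthio group. The step reads: `CC(C)Sc1sc([C:5](C)=[O:7])c(-c2ccc(Cl)cc2)c1C#N.[IrH+:3]<-1<-2<-3<-4<-5([N:1](S(C)(=O)=O)CC[NH2:6]5)<-[cH-]5[cH]1[cH]4[cH]2[cH]35>>CC(C)Sc1sc([C@@H:5](C)[OH:7])c(-c2ccc(Cl)cc2)c1C#N.[Ir+:3]1<-2<-3<-4<-5([N:1](CC[NH:6]1)S(=O)(C)=O)<-[cH-]1[cH]5[cH]4[cH]3[cH]12`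

The step is the reduction of a carbonyl group by an iridium hydride and the amine bound beside it. By the drawing, C5-H3 and O7-H6 form while Ir3-H3 and N6-H6 break. Arrows mark ligand atoms that lend electrons to the metal, and neighbouring carbons with arrows are held side-on as one unit. In the starting complex Ir3 holds cyclopentadienyl and a mesylated ethylenediamine. Ir3 also carries H3, and N6 carries H6. The whole is neutral, as the charges drawn on the metal and on its ring cancel. Structures and energies stem from OrbMol v2 (a neural network potential). The two drawn molecules make up a single complex at the start and at the end. This is one step of the cycle, from a complex treated as already formed. In the arrangement computed, the aromatic ring on C5 points away from the ring ligand of Ir3.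

The forecaster had the drawing, the kind of step, the method and a note on the starting form, but no number. The forecaster pictured one concerted but uneven event, with H3 leaving the metal as a hydride for C5 while H6 followed from N6 to O7 as a proton, already strongly hydrogen-bonded. The forecaster took the start as a minimum, probably with the N6 hydrogen already held to O7, which left the cost of bringing the partners together out of the barrier but kept the loss of part of that contact's geometry. The forecaster weighed the thiophene and its sulfur substituent, which stabilised the ketone, against the cyano group and the electron-poor ring, which made C5 more electrophilic, and settled on a moderate barrier. Iridium seemed to hold hydride firmly, and the unsubstituted ring seemed to donate too little to make delivery easy. The sulfonyl group on N1 looked able to help the amido centre formed at N6, and the alcohol was thought to stay hydrogen-bonded to that nitrogen, yet the lost carbonyl conjugation made the step mildly uphill. The forecaster reasoned that this pointed to a slightly late saddle point, with Ir3-H3 stretched only modestly.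

OrbMol v2 was fitted to ωB97M-V/def2-TZVPD; a small network trained at that level on similar steps corrected the electronic energies. Here is your answer. Gas-phase electronic energy is meant, counted from the starting form. The step meets an activation barrier of 20.7 kcal/mol. The barrier is counted from one arrangement and conformer of the partners, and a lower one is not ruled out. On the barrier the forecaster said 12.0 kcal/mol, which is 8.7 kcal/mol too low. The second minimum sits 3.6 kcal/mol above the first, and the guess for end minus start, 4.0 kcal/mol, ended up 0.4 kcal/mol too high. The alcohol complex faces an activation barrier of 17.1 kcal/mol for the way back. Zero-point energy is missing from the electronic energies, and a hydrogen moves in this step.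

At the saddle point the hydride lies nearer to carbon than to the metal but still bridges both, and the proton is on the move. Ir3-H3 is 1.58 Å before the step and 1.91 Å in the transition state, and for Ir3-H3 at the transition state the forecast came to 1.75 Å, 0.16 Å too short. C5-H3 passes from 1.20 Å in the transition structure to 1.10 Å after the step, and on C5-H3 at the saddle point the forecaster said 1.50 Å, which is 0.30 Å too long. N6-H6 is 1.02 Å before the step and 1.21 Å at the saddle point. After the step O7-H6 measures 0.98 Å. No length is given for O7-H6 in the transition structure, where the method is less sure. O7-C5 moves from 1.22 Å through 1.34 Å at the saddle to 1.42 Å. Ir3-N6 is 2.15 Å before the step, 2.08 Å in the transition state and 1.94 Å after the step, and Ir3-N1 runs from 2.11 Å through 2.08 Å at the transition state to 2.03 Å. The angle Ir3-H3-C5 measures 152° at the saddle point, and the angle N6-H6-O7 measures 167° at the transition state.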